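How high is the barrier when water adds across this chain of nitrogen and carbon atoms, and what does the transition state look like?

Let us begin with what a forecaster could see: the structures, the bonds that change, the level and the medium. It could see no number from the calculation. Partner A is `[OH2:8]`, which bears H8 and O8, and partner B is `[H]/[N:9]=[C:3](N)/[N:1]=[N:7]/C`, which bears N1, C3, N7 and N9. In partner B the atoms run N9, C3, N1, N7, with an amino group on C3 and a methyl group on N7. As drawn, N9 is doubly bonded to C3, and N1 is doubly bonded to N7. The new bonds are N7-O8 and N9-H8, and O8-H8 breaks. N7-N1 drops to a single bond, C3-N1 rises to a double bond and C3-N9 drops to a single bond. The reacting atoms N7, N1, C3, N9, H8 and O8 form a ring of six atoms.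

The forecaster reasoned that a lone pair on the oxygen would push into N7 and that the electrons would shift along the chain to N9. It judged that N7 would be a poor electrophile. It reasoned that one neutral water would have to serve as nucleophile and proton donor at once. The forecaster reasoned that no extra proton relay would ease that attack, and that this would fix its figure for the barrier. The forecaster expected N7-O8 to stay long at the saddle point, since that bond would be weak and N7 would pyramidalize. O8-H8 should be noticeably stretched, with H8 moving toward N9. The forecaster reasoned that the proton transfer would trail the attack on N7 slightly, and that the transition state would be central.

Now to the calculation. It locates a saddle point with a single imaginary frequency of 657i cm-1, and the path has a single stage. O8-H8 makes up 63% of the stretching of the three forming and breaking bonds in the imaginary mode, and N9-H8 makes up 32% of the stretching of the three forming and breaking bonds in the imaginary mode. N7-O8 makes up 5% of the stretching of the three forming and breaking bonds in the imaginary mode.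

Next comes the energy, and a word on how it is counted: barriers are counted from the complex of the two partners; unless something else is named they are given in electronic energy, in the gas phase, at ωB97M-V/def2-TZVP//B3LYP-D3(BJ)/def2-SVP. The cost can be split into what it takes to deform each partner and what the deformed partners give back. The 47.3 kcal/mol of electronic energy to distort partner A, the 16.3 kcal/mol of electronic energy to distort partner B and the electronic interaction energy of -47.2 kcal/mol between them add up to the barrier of 16.4 kcal/mol in electronic energy above the separated molecules at B3LYP-D3(BJ)/def2-SVP in the gas phase. The electronic distortion energy of partner B at B3LYP-D3(BJ)/def2-SVP in the gas phase, 16.3 kcal/mol, is smaller than that of partner A, 47.3 kcal/mol. The climb to the saddle point comes out as a 34.1 kcal/mol barrier in electronic energy above the complex of the two partners at ωB97M-V/def2-TZVP//B3LYP-D3(BJ)/def2-SVP in the gas phase. The blind forecast of 38.0 kcal/mol for the barrier in electronic energy above the complex of the two partners at ωB97M-V/def2-TZVP//B3LYP-D3(BJ)/def2-SVP in the gas phase lies 3.9 kcal/mol over the calculated value. The step as a whole comes with a reaction energy in electronic energy between the minima at the two ends of the path at ωB97M-V/def2-TZVP//B3LYP-D3(BJ)/def2-SVP in the gas phase that comes to 12.3 kcal/mol.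

Turn now to the geometry. Take the forming bond from oxygen to nitrogen: the optimised structures show N7-O8 at 1.43 Å at the product end of the path and N7-O8 at 1.98 Å at the transition state. The forecast of 1.75 Å for N7-O8 is 0.23 Å shorter than the calculated value. For the breaking oxygen-hydrogen bond the calculation has O8-H8 at 0.98 Å at the reactant end of the path and O8-H8 at 1.40 Å at the transition state. The forecast of 1.15 Å for O8-H8 is 0.25 Å shorter than the calculated value. The bond that H8 makes to nitrogen stands at N9-H8 at 1.15 Å and N9-H8 at 1.02 Å at the product end of the path.

How far has each bond come at the saddle point? Charges are IAO charges and bond orders are Wiberg bond orders in the IAO basis, at B3LYP-D3(BJ)/def2-SVP. The three bonds that form and break carry N7-O8 with a bond order of 0.42 at the transition state, N9-H8 with a bond order of 0.60 and O8-H8 with a bond order of 0.29. Along the chain there are N7-N1 with a bond order of 1.47, C3-N1 with a bond order of 1.24 and C3-N9 with a bond order of 1.42. N7-O8 has covered 44% of the way to its product bond order. N9-H8 has covered 66% of the way to its product bond order. O8-H8 has covered 63% of the way to its product bond order. The forecast that the proton transfer would trail the attack on N7 does not hold: by bond order, the proton transfer is ahead. On average the three forming and breaking bonds stand at 58% of their change in bond order. The blind forecast that the transition state would be central holds: this is a central transition state.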